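The groups come before anything else: `C=[C:9](C)[NH:6]N.C[CH2:7][CH:5]=O>>C=[C:9](C)[CH2:7]C.N[NH:6][CH:5]=O`. N6 carries a second nitrogen on one side and C9 on the other, and it keeps one hydrogen. C9 carries a methyl group and a double bond to a methylene end. C5 is an aldehyde carbon, with its oxygen doubly bonded and one hydrogen. C7 is the methylene next to C5, and it carries a methyl group. That fixes my list. C5-N6 forms. C7-C9 forms. C7-C5 breaks. N6-C9 breaks. Two bonds form and two break, and the reacting atoms make a ring of four atoms at the transition state. The oxygen stays on C5. The double bond at C9 stays too. The terminal nitrogen has no label, so its bond to N6 stays. So C7 and N6 trade partners.

The forecaster reasoned that the lone pair on N6 would attack the polarized carbonyl at C5. It expected C5-N6 to form ahead of everything else. The forecaster thought that C7 would then have to move from C5 to C9, and that this move would be the costly part. It expected N6-C9 to break behind C5-N6. The forecaster pictured a transition state near the middle of the path, with C5-N6 largely made and the C7 move and the N6-C9 cleavage only partly under way. The forecaster concluded that the path would run in two stages through one saddle point. The forecaster argued that a ring of four atoms would offer no special stabilization, and that the lost carbonyl conjugation and the poor landing site at C9 would push the barrier up, though it was mistaken about the conjugation: the aldehyde's carbonyl is not conjugated to begin with.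

I turn to the calculation. By bond order is meant the Wiberg bond order in the IAO basis. Energies are given in electronic energy at B3LYP-D3(BJ)/def2-SVP in the gas phase, unless something else is named, and a barrier is counted from the complex of the two partners.

I look at C5 and its two changing bonds. At 25% of the stretch of the path in which the bonds change the electronic energy at B3LYP-D3(BJ)/def2-SVP in the gas phase is 46.4 kcal/mol above the complex of the two partners, with C7-C9 at 2.64 Å (bond order 0.01), C5-N6 at 1.78 Å (0.48), C7-C5 at 1.83 Å (0.82), N6-C9 at 1.45 Å (0.99).

Where does the transition state lie? The transition state lies at 62% of the stretch of the path in which the bonds change.

How high is the saddle point? The calculation gives an 89.5 kcal/mol barrier in electronic energy above the complex of the two partners at ωB97M-V/def2-TZVP//B3LYP-D3(BJ)/def2-SVP in the gas phase. Beside it stands an 87.9 kcal/mol barrier in electronic energy above the complex of the two partners at B3LYP-D3(BJ)/def2-SVP in the gas phase. The blind forecast of 60.0 kcal/mol for the barrier in electronic energy above the complex of the two partners at B3LYP-D3(BJ)/def2-SVP in the gas phase came out 27.9 kcal/mol too low.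

How far have the bonds come at that saddle point? The blind forecast that the transition state would be central holds: judged by how far the bond changes have come at the transition state, 56% on average (under 40% early, over 60% late), the transition state is central; the per cent of the stretch says where it lies on the way, which is another measure.

What about N6-C9 there? At the transition state, C5-N6 is further along than N6-C9.

Do the bonds change together or one after the other? Along the path C7-C9 lags behind C5-N6, and along the path N6-C9 lags behind C7-C9. Turning to C5-N6 and N6-C9: the blind forecast that C5-N6 would change before N6-C9 along the path holds: along the path N6-C9 lags behind C5-N6. The forecast that the path would run in two stages does not hold: the path has a single stage.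

Now for C9 and its two bonds. At 76% of the stretch of the path in which the bonds change the electronic energy at B3LYP-D3(BJ)/def2-SVP in the gas phase is 74.8 kcal/mol above the complex of the two partners, with C7-C9 at 1.74 Å (bond order 0.86), C5-N6 at 1.47 Å (0.91), C7-C5 at 2.58 Å (0.01), N6-C9 at 1.62 Å (0.68).

The point at 76% of that stretch is not the path's end: its energy stands 86.6 kcal/mol above the minimum at the product end of the path. The step comes out with a reaction energy of -11.8 kcal/mol in electronic energy between the minima at the two ends of the path at B3LYP-D3(BJ)/def2-SVP in the gas phase.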